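Which bonds have to be made and broken in this step, `C[C:9](C)(c1ccccc1F)[c:6]1[n:1][o:2][c:3](=O)[o:7]1>>C[C:9](C)(c1ccccc1F)[N:1]=[C:6]=[O:7].O=[C:3]=[O:2]`, and what is each molecule on its two sides?

As drawn, from left to right, this step is a loss of carbon dioxide from a dioxazolone to an isocyanate (the Lossen type).

Start with the bonds, by their labels. One bond forms and three break. C9-N1 forms. C9-C6 breaks, N1-O2 breaks and C3-O7 breaks.

Now the molecules. On the left stands a single molecule, `C[C:9](C)([c:6]1[n:1][o:2][c:3](=O)[o:7]1)c1ccccc1F`, with a five-membered ring made of C6, N1, O2, C3 and O7. C3 carries a carbonyl oxygen outside the ring, and C6 carries the side chain through C9. C9 holds two methyl groups and a phenyl ring, and that phenyl ring has a fluorine on the carbon next to the one joined to C9.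

On the right stand two separate molecules. One is the isocyanate `C[C:9](C)([N:1]=[C:6]=[O:7])c1ccccc1F`, in which N1 carries C9 and C6 stands between N1 and O7. The other is carbon dioxide, `O=[C:3]=[O:2]`, built from C3, O2 and the carbonyl oxygen of the ring.

Follow the atoms across. C9 passes from C6 to N1. N1 trades O2 for C9 as a partner. O7 is left with C6 as its one partner, and C6-O7 rises to a double bond. O2 is left with C3 as its one partner, and O2-C3 rises to a double bond. C6 ends with two partners, N1 and O7, and C3 ends with its two oxygens.

Only the level of the energy changes: the geometries are those of B3LYP-D3(BJ)/def2-SVP; all energies are electronic energies in the gas phase; a reaction energy is the difference between the separate, relaxed molecules of the two sides.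

This step's reaction energy is -46.6 kcal/mol at B3LYP/def2-SVP and -42.3 kcal/mol at B3LYP-D3(BJ)/def2-SVP; that is a shift of +4.3 kcal/mol.

Among the 256 steps counted for this class, the same change of level shifts the reaction energy by +3.5 kcal/mol in the median, by +3.2 kcal/mol to +4.2 kcal/mol in eight of ten; this step, one of those counted, lies over that span.

On a further step of the class, its reaction energy at B3LYP/def2-SVP plus 3.5 kcal/mol stands for the one at B3LYP-D3(BJ)/def2-SVP, usually to within 0.7 kcal/mol, that span's farthest reach from its median; such a margin covers the move from one level to the other and says nothing of the error left at the second.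

Applied to this step, the rule turns -46.6 kcal/mol into -43.1 kcal/mol (plus 3.5 kcal/mol), against -42.3 kcal/mol at B3LYP-D3(BJ)/def2-SVP; the difference, 0.8 kcal/mol, is outside the margin.

How often such an estimate holds was counted on some computed cases of the class; for further cases it may hold less often.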